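Start with what the drawing puts on and next to the reacting atoms: `C=[C:3]1[O:4][C:1](=O)[C@:8]1(C)c1cccnc1>>C=[C:3]=[O:4].C[C:8](c1cccnc1)=[C:1]=O`. As drawn, from left to right, this step is a [2+2] cycloreversion of a 4-alkylidene beta-lactone to two ketenes.

The ring of the reactant holds four atoms: C3, O4, C1 and C8, each bonded to the next, with C8 bonded back to C3. C1 carries a carbonyl oxygen outside the ring and is bonded to O4, so this corner of the ring is a lactone, with C1 as its acyl carbon and O4 as its ring oxygen. C3 carries a methylene group outside the ring through a double bond, and O4 is the atom that joins C3 to C1. C8 is the one saturated atom of the ring. It is a quaternary stereocentre, bonded to C1 and C3 in the ring and bearing a methyl group and a pyridine ring. That pyridine ring is attached through a carbon with one further ring carbon between it and the ring nitrogen. The molecule is neutral and has no formal charges.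

Two bonds of the ring break, and they stand opposite each other: C8-C3 breaks and C1-O4 breaks. The two remaining ring bonds stay in place, and each gains a bond order: C8-C1 rises to a double bond, and O4-C3 rises to a double bond. The reactant divides into an O4-C3 half and a C8-C1 half. The methyl group, the pyridine ring, the carbonyl oxygen and the methylene group each stay on the atom that carried them. On the right, C3 now bears its methylene group and a double bond to O4 in the parent ketene `C=C=O`, and C8 now bears its methyl group, its pyridine ring and a double bond to C1 in the substituted ketene `CC(=C=O)c1cccnc1`.

In this class one molecule passes through the saddle point; level, geometries and harmonic frequencies: B3LYP-D3(BJ)/def2-SVP; an ideal gas, 298.15 K, 1 atm; barriers count from the reactant at its lowest located minimum. A Gibbs free energy of activation adds to the electronic barrier the changes in zero-point energy, thermal enthalpy and, times minus the temperature, entropy. A correction of -2.6 kcal/mol leads from 47.6 kcal/mol in electronic energy to 45.0 kcal/mol in free energy. One molecule keeps its translation and nearly all its rotation: the entropy term alone comes to -0.3 kcal/mol. Four in five of 55 counted reactions of the class show a correction from -3.7 kcal/mol to -2.8 kcal/mol, median -3.2 kcal/mol; here it lies over that range. A margin of 0.5 kcal/mol around the electronic barrier less 3.2 kcal/mol took in at least four in five of these reactions: keep it for a further reaction. Here: 47.6 kcal/mol less 3.2 kcal/mol leaves 44.4 kcal/mol, against 45.0 kcal/mol computed: 0.6 kcal/mol apart, outside the margin.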